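What do people mean by the barrier of this step, and how high is it?

The step as drawn is `C/[N+:3]([O-:5])=[CH:6]/c1cccc(C#N)c1.FC(F)[C:2]#[CH:9]>>C[N:3]1[O:5][CH:9]=[C:2](C(F)F)[C@H:6]1c1cccc(C#N)c1`. C6 carries the aryl ring with its cyano group and is double-bonded to N3, which also bears a methyl group and O5. In the alkyne, C2 carries the difluoromethyl group and C9 carries hydrogen. The step drawn here, read from left to right, is a 1,3-dipolar cycloaddition of a nitrone to an alkyne. Two new bonds form, C6-C2 and O5-C9. C6-N3 drops to a single bond and C2-C9 drops to a double bond. The product holds N3, O5, C9, C2 and C6 in a five-membered ring.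

What might one expect before any calculation? The forecaster reasoned that the alkyne would have to bend at both ends. It thought the difluoromethyl group should help only moderately. The forecaster judged that conjugation should steady the aryl nitrone. The forecaster reasoned that trading a triple bond and a carbon-nitrogen double bond for two new single bonds should make the reaction energy strongly negative, and that the lost conjugation of the aryl nitrone should cost a modest penalty.

Now for the numbers: here the level is ωB97M-V/def2-TZVP//B3LYP-D3(BJ)/def2-SVP in the gas phase, energies are told in electronic energy and a barrier is measured from the separated molecules, save where something else is named. The calculation arrives at a 10.7 kcal/mol barrier above the separated molecules, in electronic energy at ωB97M-V/def2-TZVP//B3LYP-D3(BJ)/def2-SVP in the gas phase. The blind forecast of 17.0 kcal/mol for the barrier in electronic energy above the separated molecules at ωB97M-V/def2-TZVP//B3LYP-D3(BJ)/def2-SVP in the gas phase turned out 6.3 kcal/mol too high.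

That is one barrier among several. The next kind of energy gives an 11.5 kcal/mol barrier above the separated molecules, in electronic energy with zero-point energy at ωB97M-V/def2-TZVP//B3LYP-D3(BJ)/def2-SVP in the gas phase. Enthalpy comes next, with an 11.2 kcal/mol barrier above the separated molecules, in enthalpy at ωB97M-V/def2-TZVP//B3LYP-D3(BJ)/def2-SVP in the gas phase. Free energy then gives a 24.1 kcal/mol barrier above the separated molecules, in free energy (harmonic, 1 atm) at ωB97M-V/def2-TZVP//B3LYP-D3(BJ)/def2-SVP in the gas phase.

The treatment of low modes after Grimme places each vibration's entropy between that of a harmonic oscillator and that of a free rotor, the softer the vibration, the closer to the rotor, and it leaves zero-point energy and enthalpy harmonic. That treatment gives a 25.3 kcal/mol barrier above the separated molecules, in free energy (low modes after Grimme, 1 atm) at ωB97M-V/def2-TZVP//B3LYP-D3(BJ)/def2-SVP in the gas phase. Moving the standard state gives a 22.2 kcal/mol barrier above the separated molecules, in free energy (harmonic, 1 M) at ωB97M-V/def2-TZVP//B3LYP-D3(BJ)/def2-SVP in the gas phase. The same move with the low modes treated after Grimme gives a 23.4 kcal/mol barrier above the separated molecules, in free energy (low modes after Grimme, 1 M) at ωB97M-V/def2-TZVP//B3LYP-D3(BJ)/def2-SVP in the gas phase.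

What happens when only the level of theory changes? With the saddle point and the minima on both sides kept as optimised at B3LYP-D3(BJ)/def2-SVP, the barrier in electronic energy above the separated molecules in the gas phase comes to 6.1 kcal/mol at B3LYP-D3(BJ)/def2-SVP, 14.1 kcal/mol at B3LYP/6-31G(d), 5.4 kcal/mol at B3LYP-D3(BJ)/6-31G(d), 11.9 kcal/mol at B3LYP-D3(BJ)/def2-TZVP and 10.7 kcal/mol at ωB97M-V/def2-TZVP. Taken one at a time, in electronic energy in the gas phase, the change from B3LYP-D3(BJ)/def2-SVP to B3LYP/6-31G(d)//B3LYP-D3(BJ)/def2-SVP raises the barrier, counted from the separated molecules, by 8.0 kcal/mol. Next, in electronic energy in the gas phase, the change from B3LYP-D3(BJ)/def2-SVP to B3LYP-D3(BJ)/6-31G(d)//B3LYP-D3(BJ)/def2-SVP moves the barrier, counted from the separated molecules, by 0.7 kcal/mol: the two values count as about the same. Then, in electronic energy in the gas phase, the change from B3LYP-D3(BJ)/def2-SVP to B3LYP-D3(BJ)/def2-TZVP//B3LYP-D3(BJ)/def2-SVP raises the barrier, counted from the separated molecules, by 5.8 kcal/mol.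

Where does the step lead? The step has a reaction energy of -41.4 kcal/mol between the minima at the two ends of the path, in electronic energy at B3LYP-D3(BJ)/def2-SVP in the gas phase. It also has a reaction energy of -45.0 kcal/mol between the minima at the two ends of the path, in electronic energy at ωB97M-V/def2-TZVP//B3LYP-D3(BJ)/def2-SVP in the gas phase. The two sides show a reaction energy of -52.0 kcal/mol between the separate, relaxed molecules of the two sides, in electronic energy at ωB97M-V/def2-TZVP//B3LYP-D3(BJ)/def2-SVP in the gas phase. For the overall energy change, the blind forecast of -45.0 kcal/mol for the reaction energy in electronic energy between the separate, relaxed molecules of the two sides at ωB97M-V/def2-TZVP//B3LYP-D3(BJ)/def2-SVP in the gas phase turned out 7.0 kcal/mol too high.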